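For the step `C/[C:3]([CH3:6])=[C:8](C)/[CH:5]=[N:7]/c1ccco1>>C[C:3](=[CH2:6])/[C:8](C)=[CH:5]\[NH:7]c1ccco1`, how high is the barrier at each level of theory on hand, and what does each level give for the reaction energy?

The bond H6-N7 has to form and the bond H6-C6 has to break. H6 starts on C6, a methyl carbon on C3, and ends on N7, and the chain between them runs C6, C3, C8, C5, N7. Read along that chain, the drawn structures demand a new arrangement of the double bonds: C6-C3 rises to a double bond, C3-C8 drops to a single bond, C8-C5 rises to a double bond and C5-N7 drops to a single bond. The second methyl group on C3, the methyl group on C8 and the five-membered ring on N7 stay as drawn. The step drawn here, read from left to right, is a [1,5] sigmatropic shift of hydrogen from a methyl group, cis to the imine carbon and facing the lone pair of nitrogen, to the nitrogen of a 1-azadiene, giving a dienamine.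

The saddle point and the minima on both sides were optimised at B3LYP-D3(BJ)/def2-SVP, in the gas phase. The other two levels, B3LYP/6-31G(d) and ωB97X-D/def2-SVP, are single points on those structures. How far from the geometry's own level does each of them place the barrier, and in which direction? What are the barriers themselves? What do the reaction energies come to?

What follows is electronic energy at B3LYP-D3(BJ)/def2-SVP in the gas phase, with each barrier counted from the reactant at its lowest located minimum, wherever nothing else is named. The first level to take is B3LYP/6-31G(d). Going from B3LYP-D3(BJ)/def2-SVP to B3LYP/6-31G(d)//B3LYP-D3(BJ)/def2-SVP, in electronic energy in the gas phase, raises the barrier, counted from the reactant at its lowest located minimum, by 4.6 kcal/mol. The second is ωB97X-D/def2-SVP. Going from B3LYP-D3(BJ)/def2-SVP to ωB97X-D/def2-SVP//B3LYP-D3(BJ)/def2-SVP, in electronic energy in the gas phase, moves the barrier, counted from the reactant at its lowest located minimum, by 0.6 kcal/mol: the two values count as about the same.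

Now the barriers themselves, with the geometry's own level at the head of the list. The barrier in electronic energy above the reactant at its lowest located minimum in the gas phase, always with the saddle point and the minima on both sides as optimised at B3LYP-D3(BJ)/def2-SVP, comes to 29.5 kcal/mol at B3LYP-D3(BJ)/def2-SVP, 34.1 kcal/mol at B3LYP/6-31G(d) and 30.1 kcal/mol at ωB97X-D/def2-SVP.

The remaining question concerns the two ends of the step, the reactant and the dienamine. The calculation has an 8.5 kcal/mol reaction energy in electronic energy between the reactant and the product, each at its lowest located minimum at B3LYP-D3(BJ)/def2-SVP in the gas phase. Next comes a 13.4 kcal/mol reaction energy in electronic energy between the reactant and the product, each at its lowest located minimum at B3LYP/6-31G(d)//B3LYP-D3(BJ)/def2-SVP in the gas phase. Beside these stands a 6.4 kcal/mol reaction energy in electronic energy between the reactant and the product, each at its lowest located minimum at ωB97X-D/def2-SVP//B3LYP-D3(BJ)/def2-SVP in the gas phase.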